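`C[C:6]#[N+:8][O-:4].CC/[CH:3]=[CH:7]/[N+](=O)[O-]`

Two bonds have to be made: C6-C7 forms and O4-C3 forms. In the same step, C6-N8 drops to a double bond and C7-C3 drops to a single bond. These atoms belong to two molecules. The one is `C[C:6]#[N+:8][O-:4]`, with four non-hydrogen atoms in a row: a methyl carbon, then C6, N8 and O4. A methyl group sits on C6, a triple bond joins C6 to N8, and a single bond joins N8 to O4. N8 bears a positive formal charge and O4 a negative one, and the molecule as a whole is neutral. The other is the nitrobutene `CC/[CH:3]=[CH:7]/[N+](=O)[O-]`, with seven non-hydrogen atoms. C3 bears an ethyl group and one hydrogen. C7 bears a nitro group, attached through its nitrogen, and one hydrogen. The ethyl and nitro groups are drawn trans across the double bond. Three atoms of the one molecule, C6, N8 and O4, and two of the other, C3 and C7, make up the reacting set. C6 pairs with the nitro-bearing C7, and O4 pairs with the ethyl-bearing C3. The product is `CC[C@@H:3]1[O:4][N:8]=[C:6](C)[C@H:7]1[N+](=O)[O-]`, with a ring of five atoms that runs O4, N8, C6, C7, C3 and back to O4. The methyl group stays on C6, the ring carbon between N8 and C7. The nitro group stays on C7, between C6 and C3. The ethyl group stays on C3, next to the ring oxygen O4. C3 and C7 each keep their hydrogen and are stereocentres, with configurations as drawn. N8 and O4 bear no formal charge in the product, and the nitro group keeps its own charges.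

As drawn, this reaction is a 1,3-dipolar cycloaddition of a nitrile oxide to an alkene; a card of that class is counted over 40 such reactions that we have computed ourselves, each with a path that joins its two ends; all of them pair a nitrile oxide with an (E)-1,2-disubstituted alkene, and have 10 to 12 non-hydrogen atoms in all. At ωB97M-V/def2-TZVP//B3LYP-D3(BJ)/def2-SVP in the gas phase, all energies are electronic; a barrier counts from the separated molecules. The card's barriers have a median of 12.3 kcal/mol; eight of ten lie between 8.7 kcal/mol and 15.9 kcal/mol. As an estimate for a member left out, the median of the others has a mean absolute error of 3.2 kcal/mol; for 22% of the members it lies within two kcal/mol. For this reaction the estimate, the median of the other members, is 12.8 kcal/mol. Its calculated barrier is 10.0 kcal/mol. Against the card's middle eight tenths this barrier lies inside the span. The estimate is 2.8 kcal/mol too high; this miss is about as large as the card's mean error, 3.2 kcal/mol. At the saddle point, C6-C7: between 2.09 Å and 2.25 Å in eight of ten of the card's reactions, 2.19 Å by the card's estimate, 2.24 Å in the calculation; O4-C3: between 2.24 Å and 2.38 Å in eight of ten of the card's reactions, 2.31 Å by the card's estimate, 2.15 Å in the calculation. The saddle point is early, judged by how far the bond changes have come.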